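Notes to self, reading the groups at the reacting atoms straight off the drawing: `COCO[C:2](=[O:1])[N:7](C)[Si:6](C)(C)C>>COCO/[C:2]([O:1][Si:6](C)(C)C)=[N:7]\C`. On the left, N7 bears a methyl group and a trimethylsilyl group, with Si6 as the silicon of that group and its three methyl groups attached there. N7 is also bonded to C2, which gives it three neighbours. C2 is a carbonyl carbon: it has a double bond to O1, a single bond to N7, and a single bond to an oxygen that carries the methoxymethyl group. The left-hand molecule is therefore a carbamate, with the methyl and trimethylsilyl groups on its nitrogen and the methoxymethyl group on its ester oxygen. It is neutral, with no formal charges anywhere.

On the right, Si6 is bonded to O1 and still has its three methyl groups. C2 keeps the oxygen with the methoxymethyl group, and it now has a single bond to O1 and a double bond to N7. N7 has two neighbours here, C2 and its methyl group. Again there are no formal charges, and the atoms are the same on both sides: the two molecules are isomers.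

The step drawn here, read from left to right, is a 1,3-shift of a silyl group from nitrogen to oxygen.

Now the changes, going through the labelled atoms. Si6-O1 forms. Si6-N7 breaks. N7-C2 rises to a double bond. C2-O1 drops to a single bond. That makes one bond formed, one broken and two changing order, all among four atoms: Si6, N7, C2 and O1. N7 and O1 are both bonded to C2 on each side of the arrow, and the silicon goes from one of these atoms to the other. The methyl group on N7, the three methyl groups on Si6 and the methoxymethoxy group on C2 stay attached where they are, and none of their own bonds changes. One molecule goes in and one comes out, with no second partner anywhere in the step.

Energies are electronic, at B3LYP-D3(BJ)/def2-SVP in the gas phase, counted from the minimum at the reactant end of the path; how far a bond has come means the share made of its change in Wiberg bond order between the path's two ends. The barrier comes to 23.7 kcal/mol, the reaction energy to +11.3 kcal/mol. At the saddle point Si6-O1 measures 1.99 Å (bond order 0.40) and Si6-N7 measures 2.06 Å (bond order 0.43). The 46 steps of its class, computed alike, have a median of 51% for how far the two forming and breaking bonds have come at the saddle point, and eight of ten lie between 48% and 55%; here it is 51% on the mean: this step lies inside that span. Cut in two at their median reaction energy, +9.2 kcal/mol, these steps part so: the less uphill half has its saddle points at a median of 49%, the other half at 53%: in this class the bonds have come less far at the saddle points of the less uphill steps; this step is of the more uphill half. Its class beside two others computed alike, in the order of their median reaction energies; each gives that median and the median of how far the bonds have come at the saddle points: 67 steps of the kind an allylboration of an aldehyde: -36.4 kcal/mol, 38%; 97 steps of the kind a transfer of two hydrogens from an amine borane to a carbonyl group: -15.3 kcal/mol, 38%; this step's own class, 46 steps: +9.2 kcal/mol, 51%. A next step of this step's class has 4 points to allow for around the class's median: eight of ten or more of its steps keep within that; less far the less uphill that next step is.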